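`[Pd+:6](<-[P:3](C)(C)C)(<-[OH:2][B-:5]([c:4]1cccs1)(O)O)[c:1]1cc(C(NC2CCN(CC2)c2ncccc2[N+](=O)[O-])=O)[nH]c1C`

The pyrrole ring is bound to palladium through C1, and the thiophene ring is bound to boron through C4, the carbon next to its sulfur atom. The step runs as follows: `[Pd+:6](<-[P:3](C)(C)C)(<-[OH:2][B-:5]([c:4]1cccs1)(O)O)[c:1]1cc(C(NC2CCN(CC2)c2ncccc2[N+](=O)[O-])=O)[nH]c1C>>[Pd:6](<-[OH:2][B:5](O)O)([c:1]1cc(C(NC2CCN(CC2)c2c(cccn2)[N+]([O-])=O)=O)[nH]c1C)([c:4]1sccc1)<-[P:3](C)(C)C`.

What happens here is the transmetalation of an aryl boronate to palladium. The pyrrole ring carries a methyl group on the carbon beside C1 and an amide on the other carbon beside its nitrogen-hydrogen unit, and the amide nitrogen leads to a piperidine ring whose ring nitrogen holds a pyridine ring with a nitro group. This long arm stays intact throughout the drawing, and the reacting atoms all lie at the other end of the pyrrole ring. Both energies and geometries were produced by a neural network potential named OrbMol v2. Pd6 carries trimethylphosphine through P3. The atom B5 holds C4, O2 and a pair of hydroxyl groups, and O2 gives an electron pair to Pd6. At the start C4 is bound to B5 and already reaches the fourth site on Pd6. In the drawing, palladium starts with a positive charge and boron with a negative charge, and both charges are gone at the end. C4 leaves B5 for Pd6. At the end, B5 holds only oxygen atoms and remains attached to Pd6 through O2.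

The drawing gives bonds but leaves the geometry open. How far has the thiophene ring travelled at the saddle point? Pd6-C4 passes from 2.32 Å through 2.14 Å at the transition state to 2.06 Å. C4-B5 is 1.65 Å at the start and 2.02 Å at the saddle.

What arrangement do the groups take around palladium? Around Pd6, C4 faces P3 and O2 faces C1 at the saddle point. At the saddle point the angle C4-Pd6-O2 comes to 79°; it is 70° at the start and 88° at the end. The angle C1-Pd6-O2 is 176° at the start, 172° at the saddle point and 169° at the end.

How do the bonds to the groups that remain in place respond? Pd6-P3 reads 2.26 Å at the transition state, against 2.21 Å at the start and 2.32 Å at the end. At the start Pd6-O2 is 2.13 Å, at the saddle point 2.16 Å. The potential was trained to match ωB97M-V/def2-TZVPD.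

What does the step cost, and where does it finish in energy? Numbers mean gas-phase electronic energy, counted from the starting minimum. The path crosses a saddle point 10.2 kcal/mol above the start. The barrier belongs to a single starting conformer. The second minimum sits 7.6 kcal/mol below the first. That leaves a return barrier of 17.8 kcal/mol. No further arrangement of the groups round palladium was computed.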